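In `CC(C)/[CH:4]=[S+:6]/[O-:9].C[C:1]#[C:7]C1OCCO1>>CC(C)[C@@H:4]1[S:6][O:9][C:7](C2OCCO2)=[C:1]1C`, C4 bears an isopropyl group and one hydrogen and is doubly bonded to S6. S6 carries the formal positive charge and is bonded to O9, which carries the formal negative charge. In the alkyne, C1 and C7 are joined by a triple bond. C1 bears a methyl group. C7 bears a five-membered cyclic acetal, attached through the carbon that stands between its two ring oxygens.

Two bonds form, C4-C1 and O9-C7. The carbon with the isopropyl group is thus joined to the carbon with the methyl group, and the carbon with the acetal is joined to the oxygen. The drawn product holds a new five-membered ring made of C4, S6, O9, C7 and C1, and it has no formal charges. C4-S6 drops to a single bond. C1 and C7 share a double bond in the ring, and S6-O9 is drawn as a single bond on both sides of the arrow. C4 is a stereocentre in the drawn product, bearing hydrogen, the isopropyl group, S6 and C1.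

As drawn, from left to right, this step is a 1,3-dipolar cycloaddition of a sulfine (a thiocarbonyl oxide) to an alkyne.

The level is B3LYP-D3(BJ)/def2-SVP in the gas phase and the energies are given in electronic energy, unless something else is named; a barrier is counted from the complex of the two partners. Likewise, bond orders are Wiberg bond orders in the IAO basis. The path runs in one stage.

What lengths do C4-C1 and O9-C7 have on the rising part of the path? 26% into the stretch of the path in which the bonds change, the electronic energy at B3LYP-D3(BJ)/def2-SVP in the gas phase stands at 16.4 kcal/mol above the complex of the two partners; C4-C1 is 2.44 Å long (bond order 0.17), O9-C7 is 2.28 Å long (0.16).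

Where does the transition state lie? The transition state comes at 40% of the stretch of the path in which the bonds change.

How far have the bond changes come at that saddle point? Judged by how far the bond changes have come, the transition state is early.

How high is the transition state? The calculation gives a barrier of 18.3 kcal/mol in electronic energy above the complex of the two partners at B3LYP-D3(BJ)/def2-SVP in the gas phase. Beside it stands a barrier of 25.9 kcal/mol in electronic energy above the complex of the two partners at ωB97M-V/def2-TZVP//B3LYP-D3(BJ)/def2-SVP in the gas phase.

What do C4-C1 and O9-C7 look like on the product side of the saddle point? 76% into the stretch of the path in which the bonds change, the electronic energy at B3LYP-D3(BJ)/def2-SVP in the gas phase stands at 8.3 kcal/mol below the complex of the two partners; C4-C1 is 1.84 Å long (bond order 0.83), O9-C7 is 1.69 Å long (0.79). At 76% of that stretch the path is not yet at its end: the energy there lies 50.4 kcal/mol above the minimum at the product end of the path. The computed step has a -58.7 kcal/mol reaction energy in electronic energy between the minima at the two ends of the path at B3LYP-D3(BJ)/def2-SVP in the gas phase. A basis as small as def2-SVP describes oxidised sulfur poorly. On the same geometries the more reliable ωB97M-V/def2-TZVP gives this step a reaction energy of -48.8 kcal/mol.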